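Which groups sit on the reacting atoms of `CC(C)(C)Oc1cccc(-[c:4]2[n:8][s:5][c:3](=O)[o:9]2)c1>>CC(C)(C)Oc1cccc([C:4]#[N+:8][S-:5])c1.O=[C:3]=[O:9]`? C4 carries a benzene ring, and a tert-butoxy group stands meta to C4 on that ring. C3 carries a carbonyl oxygen, drawn outside the ring that holds C3. N8, S5 and O9 are ring members that carry nothing beyond their two ring neighbours.

As drawn, from left to right, this step is a loss of carbon dioxide from a 1,3,4-oxathiazol-2-one to a nitrile sulfide.

What is the molecule on the left? It is a single neutral species, `CC(C)(C)Oc1cccc(-[c:4]2[n:8][s:5][c:3](=O)[o:9]2)c1`, built around a five-membered ring of two carbons, one nitrogen, one sulfur and one oxygen. The ring runs from C4 through N8, S5 and C3 to O9, and O9 closes back onto C4.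

What stands on the right? Two separate molecules do. One is `CC(C)(C)Oc1cccc([C:4]#[N+:8][S-:5])c1`, an open chain in which the benzene ring holds C4, C4 holds N8, and N8 holds S5 at its end. Its formal charges are plus on N8 and minus on S5. The other is `O=[C:3]=[O:9]`, in which C3 stands between O9 and the former carbonyl oxygen.

Which bonds are gone? Two bonds break, C4-O9 and S5-C3, and both are ring bonds. The ring comes apart at those two places, with C4, N8 and S5 in one fragment and C3 and O9 in the other.

Which bonds are new? No pair of atoms is joined on the right that stands apart on the left. C3-O9 rises to a double bond, and C4-N8 is drawn as a triple bond.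

One set of geometries, optimised at B3LYP-D3(BJ)/def2-SVP, serves both levels; by reaction energy is meant the difference between the separate, relaxed molecules of the two sides; the energies are electronic, in the gas phase.

The reaction energy of this step is 14.6 kcal/mol at B3LYP-D3(BJ)/def2-SVP, 21.8 kcal/mol at ωB97M-V/def2-TZVP: the reaction energy shifts by +7.2 kcal/mol.

Over 261 counted steps of this class, the median shift is +7.5 kcal/mol, with eight of ten between +6.1 kcal/mol and +9.0 kcal/mol; this step, one of those counted, lies inside that span.

As to a further step of the class, add 7.5 kcal/mol to the value at B3LYP-D3(BJ)/def2-SVP, and the result estimates its reaction energy at ωB97M-V/def2-TZVP; the margin is 1.5 kcal/mol (how far the span above reaches from its median); such a margin covers the move from one level to the other and says nothing of the error left at the second.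

For this step the rule yields 14.6 kcal/mol plus 7.5 kcal/mol, that is 22.1 kcal/mol; at ωB97M-V/def2-TZVP the calculation gives 21.8 kcal/mol, 0.3 kcal/mol away, inside the margin.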